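`C[C:2](=O)[O:8]/[CH:1]=[CH:4]\[CH:6]=[N:9]\c1cccc(Cl)c1>>C[C:2](=O)[N:9](c1cccc(Cl)c1)/[CH:6]=[CH:4]\[CH:1]=[O:8]`

`CC(C)/[N:9]=[CH:6]/[CH:4]=[CH:1]\[O:8][C:2](C)=O>>CC(C)[N:9]([C:2](C)=O)/[CH:6]=[CH:4]\[CH:1]=[O:8]`

The two reactions shown share their class: either one, taken from left to right as drawn, is a 1,5-shift of an acyl group from oxygen to nitrogen.

A single group distinguishes the two reactions: the group on N9 is a 3-chlorophenyl group in the 3-chlorophenyl member and an isopropyl group in the isopropyl member. The left-hand side of each reaction is an open chain running from O8 through C1, C4 and C6 to N9. Attached to O8 is the acyl carbon C2, which carries a methyl group and a carbonyl oxygen. Along the chain, C1 and C4 are joined by a double bond, C4 and C6 by a single bond, and C6 and N9 by a double bond. The right-hand side has a bond that the left-hand side lacks: the new bond N9-C2 forms, and O8-C2 breaks. Within the chain, N9-C6 drops to a single bond, C6-C4 rises to a double bond, C4-C1 drops to a single bond, and C1-O8 rises to a double bond. The changed group stands directly on N9, an atom whose bonds change, and it is attached there through one of its own carbon atoms on both sides. On the left-hand side, N9 carries this group and the double bond to C6, and C2 stands at the other end of the chain. On the right-hand side, N9 has three single bonds, to the changed group, C2 and C6, which places the group next to C2. In the 3-chlorophenyl group, the chlorine stands on the ring, two ring atoms away from the carbon bonded to N9.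

The same structures, optimised at B3LYP-D3(BJ)/def2-SVP, are used for both kinds of energy, and the harmonic frequencies come from that level; the four reaction energies are computed at B3LYP-D3(BJ)/def2-SVP for the gas phase; right-hand side less left-hand side, taken between the reactant and the product, each at its lowest located minimum: that is either member's reaction energy; lower means more negative or less positive, and a lower member is named only where the two differ by more than 1.0 kcal/mol; the zero-point-corrected energy of a molecule is its electronic energy together with what its harmonic vibrations hold at absolute zero. In electronic energy the 3-chlorophenyl member shows a reaction energy of -1.5 kcal/mol, the isopropyl member one of -5.3 kcal/mol; the two differ by 3.8 kcal/mol, with the isopropyl member the lower. In the zero-point-corrected energy the reaction energy of the 3-chlorophenyl member is -1.1 kcal/mol and that of the isopropyl member -4.6 kcal/mol: a difference of 3.5 kcal/mol, and the isopropyl member lies lower. On paper, the isopropyl member's reaction forwards and the 3-chlorophenyl member's backwards add up to an exchange, whose energy is the isopropyl member's reaction energy less the 3-chlorophenyl member's. The shifts from electronic energy to the zero-point-corrected energy are +0.4 kcal/mol (the 3-chlorophenyl member) and +0.7 kcal/mol (the isopropyl member); the difference reads -3.8 kcal/mol in electronic energy and -3.5 kcal/mol in the zero-point-corrected energy and so changes by 0.3 kcal/mol. In this class, where 169 pairs of 148 reactions are counted, one reaction energy shifts by 0.8 kcal/mol and a pair's difference by 0.2 kcal/mol (median sizes); in eight pairs out of ten the difference changes by 0.4 kcal/mol at most; 108 pairs can be ranked in electronic energy, and in the zero-point-corrected energy the ranking is unchanged in 103, reversed in none and lost, as too close, in 5; the pairs counted for the class include this pair. On a further pair from this class, carry the difference in electronic energy over unchanged; eight times out of ten the difference in the zero-point-corrected energy lies within 0.4 kcal/mol of that; the ranking is kept in 103 of 108 ranked pairs; for a single reaction energy the median shift is 0.8 kcal/mol: at least twice a difference's 0.2 kcal/mol; the accuracy of the harmonic treatment is not what these counts test. Held against that rule, this pair's difference changes by 0.3 kcal/mol, within the rule's 0.4 kcal/mol; and the isopropyl member keeps the lower reaction energy from electronic energy to the zero-point-corrected energy.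

How often such an estimate holds was counted on some computed cases of the class; for further cases it may hold less often.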